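`[CH2:8]=[S+:4][O-:1].CC/[CH:9]=[CH:6]/C=O`

Look at the ring of five atoms in which the bonds change: C8, S4, O1, C6 and C9. Here is the step as drawn: `[CH2:8]=[S+:4][O-:1].CC/[CH:9]=[CH:6]/C=O>>CC[C@H:9]1[CH2:8][S:4][O:1][C@@H:6]1C=O`. The step drawn here, read from left to right, is a 1,3-dipolar cycloaddition of a sulfine (a thiocarbonyl oxide) to an alkene. Read the drawing with me. Two bonds form, C8-C9 and O1-C6, and each joins an end of the three-atom unit to an alkene carbon. C9-C6 drops to a single bond, and C8-S4 drops to a single bond. The formyl group stays on C6 and the ethyl group on C9. The saddle point is exo, with the formyl group s-cis to the reacting C9-C6 double bond.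

Now, how high is the barrier of this step? And which number do you mean when you say "the barrier"? One saddle point carries several correct numbers, each with its own kind of energy and its own zero. Throughout, barriers are counted from the separated molecules; unless something else is named they are given in electronic energy, in the gas phase, at ωB97M-V/def2-TZVP//B3LYP-D3(BJ)/def2-SVP.

Where do you begin? With the bare figure: the calculation gives a barrier of 18.7 kcal/mol in electronic energy above the separated molecules at ωB97M-V/def2-TZVP//B3LYP-D3(BJ)/def2-SVP in the gas phase. Which term comes next? Zero-point energy, and the step shows a barrier of 20.5 kcal/mol in electronic energy with zero-point energy above the separated molecules at ωB97M-V/def2-TZVP//B3LYP-D3(BJ)/def2-SVP in the gas phase. Then comes enthalpy, where you have a barrier of 19.7 kcal/mol in enthalpy above the separated molecules at ωB97M-V/def2-TZVP//B3LYP-D3(BJ)/def2-SVP in the gas phase.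

The free energy of activation is the difference in free energy between the saddle point and the starting state, and it is the quantity that enters the rate constant. For this step you get a barrier of 33.1 kcal/mol in free energy (harmonic, 1 atm) above the separated molecules at ωB97M-V/def2-TZVP//B3LYP-D3(BJ)/def2-SVP in the gas phase. What about the low modes? Change their treatment and you meet a barrier of 33.4 kcal/mol in free energy (low modes after Grimme, 1 atm) above the separated molecules at ωB97M-V/def2-TZVP//B3LYP-D3(BJ)/def2-SVP in the gas phase. And the standard state? Moving it gives a barrier of 31.2 kcal/mol in free energy (harmonic, 1 M) above the separated molecules at ωB97M-V/def2-TZVP//B3LYP-D3(BJ)/def2-SVP in the gas phase. With both changes you find a barrier of 31.5 kcal/mol in free energy (low modes after Grimme, 1 M) above the separated molecules at ωB97M-V/def2-TZVP//B3LYP-D3(BJ)/def2-SVP in the gas phase.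

From where do you count? Up to now the zero was the separated molecules. The two partners also form a complex, and that minimum is a zero of its own. From there the saddle point has a barrier of 22.6 kcal/mol in electronic energy above the complex of the two partners at ωB97M-V/def2-TZVP//B3LYP-D3(BJ)/def2-SVP in the gas phase. Its free energy counterpart is a barrier of 25.8 kcal/mol in free energy (harmonic, 1 atm) above the complex of the two partners at ωB97M-V/def2-TZVP//B3LYP-D3(BJ)/def2-SVP in the gas phase.

How far apart do the two zeros lie? Counted from the complex of the two partners the barrier in electronic energy at B3LYP-D3(BJ)/def2-SVP in the gas phase is 7.5 kcal/mol higher than counted from the separated molecules. One caution: in a basis of this size each partner borrows the other's basis functions once the two are close, which lowers the complex and the transition state by a few kcal/mol against the separated molecules (basis-set superposition).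

Where does the step lead? The ring closure has a reaction energy of -28.3 kcal/mol in electronic energy between the minima at the two ends of the path at ωB97M-V/def2-TZVP//B3LYP-D3(BJ)/def2-SVP in the gas phase. The step also carries a reaction energy of -33.2 kcal/mol in electronic energy between the minima at the two ends of the path at B3LYP-D3(BJ)/def2-SVP in the gas phase.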